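On the reactant `[H]/N=[CH:4]/[C:9](O)=[C:2](/N)O`, C4 carries H4 and a doubly bonded nitrogen that bears one hydrogen; its neighbour C9 carries a hydroxyl group and is double-bonded to C2, and C2 carries an amino group and a second hydroxyl group. The step is drawn as `[H]/N=[CH:4]/[C:9](O)=[C:2](/N)O>>N=[C:4]=[C:9](O)[CH:2](N)O`. In this step, as in every member of its class, a carbon-hydrogen bond forms, a carbon-hydrogen bond breaks, a carbon-carbon single bond becomes a double bond and a carbon-carbon double bond becomes a single bond; the members are steps that start from one molecule, all from a public data set and recomputed here. The sorting looks at the changing bonds and at which of them share an atom, at nothing beyond in the molecule; the members hold up to 8 non-hydrogen atoms. The three carbons form an open chain with C9 in the middle, and H4 starts on one end of that chain, at C4, and ends on the other, at C2. C4-H4 breaks and C2-H4 forms. Between the same carbons, C9-C4 rises to a double bond and C2-C9 drops to a single bond. At the saddle point the reacting atoms C2, C9, C4 and H4 form a ring of four atoms. The product is new in two places: C4 now stands between two double bonds, one to nitrogen and one to C9, with no hydrogen of its own, and C2 has become a saturated carbon bearing the former H4, the amino group, a hydroxyl group and C9. Barriers from the minimum at the reactant end of the path, in electronic energy, in the gas phase, on geometries optimised at B3LYP-D3(BJ)/def2-SVP. The barrier of this step: 82.7 kcal/mol at M06-2X/def2-TZVP; 81.2 kcal/mol at ωB97M-V/def2-TZVP; the move, -1.5 kcal/mol. In its class, 194 steps computed alike, the same change comes to -1.3 kcal/mol in the median and to between -1.9 kcal/mol and -0.7 kcal/mol in eight of ten: this step lies inside that span. What carries over to a next step computed alike is the barrier at M06-2X/def2-TZVP plus the class's median, with an allowance of 0.6 kcal/mol, as an estimate of the barrier at ωB97M-V/def2-TZVP: it held in eight of ten or more of these steps. Left as it stands, this step's 82.7 kcal/mol at M06-2X/def2-TZVP lies 1.5 kcal/mol from its barrier at ωB97M-V/def2-TZVP; the class's median added gives a sum of 81.4 kcal/mol, 0.2 kcal/mol away: within the allowance. The 194 steps counted include this step.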